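`C[C@:2]1([CH:3]=O)[CH:5]=[CH:9][CH:7]=[C:1]1c1ccccc1F`

How much does the barrier of this step depend on the level of theory I choose?

Good question, and we will begin with the drawing. In the reactant, C2 is a ring carbon that carries a methyl group and a formyl group, whose carbon is C3. One ring neighbour of C2 is C5, which carries a hydrogen. The other ring neighbour is C1, which carries a fluorophenyl group. The ring has five carbons: C2, C5, C9, C7 and C1. Here is the step: `C[C@:2]1([CH:3]=O)[CH:5]=[CH:9][CH:7]=[C:1]1c1ccccc1F>>C[C:2]1=[C:1](c2ccccc2F)[CH:7]=[CH:9][C@@H:5]1[CH:3]=O`

Which bonds must change? Read across the arrow: C3-C5 forms and C3-C2 breaks, so the formyl group ends up on C5, the ring neighbour of its old carbon. C5 keeps its hydrogen, the methyl group stays on C2 and the fluorophenyl group stays on C1. In the ring, C2-C1 rises to a double bond and C9-C7 rises to a double bond, while C5-C9 drops to a single bond and C7-C1 drops to a single bond.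

The step drawn here, read from left to right, is a [1,5]-sigmatropic shift of an acyl group around a cyclopentadiene ring.

How high is the saddle point of this shift, and how far does that number differ from level to level? The level is B3LYP-D3(BJ)/def2-SVP in the gas phase and the energies are given in electronic energy, unless something else is named; a barrier is counted from the reactant at its lowest located minimum. The saddle point and the minima on both sides were optimised at B3LYP-D3(BJ)/def2-SVP, and each of the other levels is a single point on those structures. For the geometry's own level, the calculation gives a barrier of 26.0 kcal/mol in electronic energy above the reactant at its lowest located minimum at B3LYP-D3(BJ)/def2-SVP in the gas phase. The single point of the next level brings a barrier of 26.9 kcal/mol in electronic energy above the reactant at its lowest located minimum at M06-2X/6-311+G(d,p)//B3LYP-D3(BJ)/def2-SVP in the gas phase. The remaining single point brings a barrier of 24.9 kcal/mol in electronic energy above the reactant at its lowest located minimum at PBE0-D3(BJ)/def2-TZVP//B3LYP-D3(BJ)/def2-SVP in the gas phase.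

What about the two ends of the step? For the two sides of the arrow, the computed result is a 1.1 kcal/mol reaction energy in electronic energy between the separate, relaxed molecules of the two sides at B3LYP-D3(BJ)/def2-SVP in the gas phase. The next level assigns the step a 0.5 kcal/mol reaction energy in electronic energy between the separate, relaxed molecules of the two sides at M06-2X/6-311+G(d,p)//B3LYP-D3(BJ)/def2-SVP in the gas phase. Then comes a -0.2 kcal/mol reaction energy in electronic energy between the separate, relaxed molecules of the two sides at PBE0-D3(BJ)/def2-TZVP//B3LYP-D3(BJ)/def2-SVP in the gas phase.

Now to your question itself, taking the levels in the same order. Set against B3LYP-D3(BJ)/def2-SVP, M06-2X/6-311+G(d,p)//B3LYP-D3(BJ)/def2-SVP moves the barrier, counted from the reactant at its lowest located minimum, by 0.9 kcal/mol, which counts as about the same, both in electronic energy in the gas phase. For the remaining level, set against B3LYP-D3(BJ)/def2-SVP, PBE0-D3(BJ)/def2-TZVP//B3LYP-D3(BJ)/def2-SVP lowers the barrier, counted from the reactant at its lowest located minimum, by 1.1 kcal/mol, both in electronic energy in the gas phase.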